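I look at what the forecaster looked at: `Brc1ccc([NH2+:9][BH3-:3])cc1.C1CC1[N:4]=[CH2:6]>>Brc1ccc([NH:9][BH2:3])cc1.C1CC1[NH:4][CH3:6]`.

The step drawn here, read from left to right, is a transfer of two hydrogens from an amine borane to an imine.

Partner A is `[BH3-:3][NH2+:9]c1ccc(Br)cc1`, which bears H3, B3, H9 and N9, and partner B is `[CH2:6]=[N:4]C1CC1`, which bears N4 and C6.

I read the drawing before anything else. H3 is bonded to B3, and H9 is bonded to N9. N9 carries the bromophenyl group. N9 is formally positive and B3 is formally negative. In partner B, N4 carries the cyclopropyl group and is double-bonded to C6, a methylene end. H9-N9 and B3-H3 break. H9-N4 and H3-C6 form. C6-N4 drops to a single bond.

Now the forecaster's first thought. The forecaster pictured H3 moving to C6 as a hydride and H9 moving to N4 as a proton in one cyclic event. I follow that line step by step. The forecaster reasoned that the bromophenyl group would make H9 more acidic and easier to release. The forecaster reasoned that the same group would also pull electron density from N9 and leave H3 a weaker donor. The forecaster thought the cyclopropyl group would make N4 more basic and C6 slightly less electrophilic. The forecaster concluded that the transfer to C6 should be the harder part and should be further along at the saddle point. The forecaster expected H3 to stand about midway between B3 and C6. The forecaster expected H9 to lag and to keep a greater distance from N4 than H3 would keep from C6. The forecaster guessed a barrier above the complex of the pair from the picture of a cyclic transfer between neutral closed-shell partners with moderate polarization. The forecaster judged that both transfers should be partway along and that the transition state should be central.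

That is the forecast. Now I go through the calculation, one item at a time.

I begin with H9. The calculation starts from H9-N9 measuring 1.05 Å at the reactant end of the path and comes to H9-N9 measuring 1.34 Å at the transition state. At the receiving nitrogen I read H9-N4 measuring 1.24 Å. The forecast of 1.55 Å for H9-N4 is 0.31 Å longer than the calculated value.

Now H3. Its bond to boron runs from B3-H3 measuring 1.22 Å at the reactant end of the path to B3-H3 measuring 1.30 Å at the transition state. The carbon end of the transfer shows H3-C6 measuring 1.81 Å. The forecast of 1.45 Å for H3-C6 is 0.36 Å shorter than the calculated value.

How far has each bond come? I want one scale for all four. I fix it here: by bond order is meant the Wiberg bond order in the IAO basis, by charge the IAO charge, at B3LYP-D3(BJ)/def2-SVP. At H9, H9-N4 has covered 47% of the way to its product bond order at the transition state, and H9-N9 has covered 49% of the way to its product bond order. At H3, H3-C6 has covered 20% of the way to its product bond order, and B3-H3 has covered 23% of the way to its product bond order. I put the four on one line: the four forming and breaking bonds have made 35% of their change in bond order on average. The blind forecast that the transition state would be central does not hold: this is an early transition state. Along the path H3-C6 lags behind H9-N4. The blind forecast that the transfer to C6 would be further along and that H9 would lag does not hold.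

Next I treat the two partners as wholes. Partner A has taken up 0.12 e of charge at the transition state, and partner B has given up 0.12 e of charge at the transition state.

The energies remain. I fix the convention: the level is ωB97M-V/def2-TZVP//B3LYP-D3(BJ)/def2-SVP in the gas phase, the energies are given in electronic energy and a barrier is counted from the complex of the two partners, unless something else is named. A separate count, from the separated molecules, gives a 2.0 kcal/mol barrier above the separated molecules, in electronic energy at B3LYP-D3(BJ)/def2-SVP in the gas phase. I split that count into its parts. The 33.2 kcal/mol of electronic energy to distort partner A, the 4.8 kcal/mol of electronic energy to distort partner B and the electronic interaction energy of -36.0 kcal/mol between them add up to the barrier of 2.0 kcal/mol in electronic energy above the separated molecules at B3LYP-D3(BJ)/def2-SVP in the gas phase. I compare the two partners. The electronic distortion energy of partner B at B3LYP-D3(BJ)/def2-SVP in the gas phase, 4.8 kcal/mol, is smaller than that of partner A, 33.2 kcal/mol.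

Across the whole step I get a reaction energy that comes to -27.4 kcal/mol between the minima at the two ends of the path, in electronic energy at ωB97M-V/def2-TZVP//B3LYP-D3(BJ)/def2-SVP in the gas phase.

Last comes the barrier itself. The calculation gives a 22.0 kcal/mol barrier above the complex of the two partners, in electronic energy at ωB97M-V/def2-TZVP//B3LYP-D3(BJ)/def2-SVP in the gas phase. The blind forecast of 23.0 kcal/mol for the barrier in electronic energy above the complex of the two partners at ωB97M-V/def2-TZVP//B3LYP-D3(BJ)/def2-SVP in the gas phase lies 1.0 kcal/mol over the calculated value and counts as a hit.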